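In `C[C:4]([O:5][C@H:6](c1cccc(Cl)c1)[CH:8]=[CH2:1])=[CH2:9]>>C[C:4](=[O:5])[CH2:9][CH2:1]/[CH:8]=[CH:6]/c1cccc(Cl)c1`, one bond has to be made, C9-C1, and one has to be broken, O5-C6. As drawn, from left to right, this step is a Claisen-type [3,3]-sigmatropic rearrangement of an allyl vinyl or allyl aryl ether, sulfide or amine. C9 is the methylene end of the double bond on C4, and C1 is the methylene end of the double bond on C8. O5 links C4 to C6, and C6 also carries the chlorine-bearing benzene ring. In the drawn product C4-O5 rises to a double bond and C6-C8 rises to a double bond, while C9-C4 drops to a single bond and C8-C1 drops to a single bond.

The saddle point and the minima on both sides were optimised at B3LYP-D3(BJ)/def2-SVP, and at that saddle point the reacting atoms form a ring of six atoms, in the chair shape. Every other level discussed here is a single point on those same structures. What height does the saddle point have above the reactant? Taken to the other levels, which way does that number shift, and by how much? And what energy separates the two ends of the step?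

Unless something else is named, barriers are counted from the reactant at its lowest located minimum and given in electronic energy, in the gas phase, at B3LYP-D3(BJ)/def2-SVP.

The shifts come ahead of the barriers themselves. Two levels that share one basis set open the account. In the calculation, set against B3LYP-D3(BJ)/def2-SVP, B3LYP/6-31G(d)//B3LYP-D3(BJ)/def2-SVP moves the barrier, counted from the reactant at its lowest located minimum, by 0.7 kcal/mol: the two values count as about the same; both barriers are in electronic energy in the gas phase. On the next single point, with that basis set kept, set against B3LYP-D3(BJ)/def2-SVP, B3LYP-D3(BJ)/6-31G(d)//B3LYP-D3(BJ)/def2-SVP lowers the barrier, counted from the reactant at its lowest located minimum, by 1.9 kcal/mol; both barriers are in electronic energy in the gas phase. For a further basis set, set against B3LYP-D3(BJ)/def2-SVP, B3LYP-D3(BJ)/def2-TZVP//B3LYP-D3(BJ)/def2-SVP lowers the barrier, counted from the reactant at its lowest located minimum, by 2.1 kcal/mol; both barriers are in electronic energy in the gas phase. For the one remaining level, set against B3LYP-D3(BJ)/def2-SVP, ωB97X-D/def2-TZVP//B3LYP-D3(BJ)/def2-SVP raises the barrier, counted from the reactant at its lowest located minimum, by 5.2 kcal/mol; both barriers are in electronic energy in the gas phase.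

The barriers themselves now stand in the same order of levels. Level after level on the same structures (the saddle point and the minima on both sides, from B3LYP-D3(BJ)/def2-SVP), the barrier in electronic energy above the reactant at its lowest located minimum in the gas phase reads 24.3 kcal/mol at B3LYP-D3(BJ)/def2-SVP, 23.6 kcal/mol at B3LYP/6-31G(d), 22.4 kcal/mol at B3LYP-D3(BJ)/6-31G(d), 22.2 kcal/mol at B3LYP-D3(BJ)/def2-TZVP and 29.5 kcal/mol at ωB97X-D/def2-TZVP.

Now the two ends of the step, in that order again. The calculation arrives at a reaction energy that comes to -23.2 kcal/mol between the reactant and the product, each at its lowest located minimum, in electronic energy at B3LYP-D3(BJ)/def2-SVP in the gas phase. Next in line is a reaction energy that comes to -26.0 kcal/mol between the reactant and the product, each at its lowest located minimum, in electronic energy at B3LYP/6-31G(d)//B3LYP-D3(BJ)/def2-SVP in the gas phase. The following single point brings a reaction energy that comes to -24.2 kcal/mol between the reactant and the product, each at its lowest located minimum, in electronic energy at B3LYP-D3(BJ)/6-31G(d)//B3LYP-D3(BJ)/def2-SVP in the gas phase. Then comes a reaction energy that comes to -23.0 kcal/mol between the reactant and the product, each at its lowest located minimum, in electronic energy at B3LYP-D3(BJ)/def2-TZVP//B3LYP-D3(BJ)/def2-SVP in the gas phase. Closing the series is a reaction energy that comes to -23.9 kcal/mol between the reactant and the product, each at its lowest located minimum, in electronic energy at ωB97X-D/def2-TZVP//B3LYP-D3(BJ)/def2-SVP in the gas phase.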